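The reactant `C[C@@:3]1(c2cccc(Cl)c2)[CH2:6][C:8](=O)[O:7]1` holds a four-membered ring made of C3, C6, C8 and O7. C3 carries a methyl group and a meta-chlorophenyl group and is joined inside the ring to O7 and to the methylene carbon C6. C8 is the carbonyl carbon and sits between C6 and O7. The products are the alkene `[CH2:6]=[C:3](C)c1cccc(Cl)c1` and carbon dioxide, `O=[C:8]=[O:7]`. To get there, C3-O7 breaks and C6-C8 breaks. The bond C6-C3 rises to a double bond, and O7-C8 rises to a double bond. No atom from outside the ring takes part, and both fragments come from the one molecule.

From the structures alone, the forecaster reasoned that the fragmentation would pass through one transition state and would run in one stage. The forecaster argued that C3 should be able to bear positive character once O7 departs, since the carbon is tertiary and benzylic. It reasoned that O7 could meanwhile become part of a carboxylate-like unit on C8. Cleaving C6-C8 at the outset was thought to be the costlier choice, because it would leave charge or radical character on a methylene carbon with nothing to support it. The chlorine on the ring was expected to weaken the aryl group's help slightly, and the forecaster judged that it would leave the sequence as it stood. C3-O7 was therefore expected to change before C6-C8. On the height, the forecaster assumed that two sigma bonds would have to be given up with charge separation and no solvent to assist, while the small ring and the benzylic carbon should ease the cost. With one bond advanced and the other still to go, the forecaster concluded that the transition state should be central.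

Two conventions are needed for the walk along the path. On energies, unless something else is named, an energy here is an electronic energy at B3LYP-D3(BJ)/def2-SVP in the gas phase, and a barrier is counted from the minimum at the reactant end of the path. On bonding, by bond order is meant the Wiberg bond order in the IAO basis, by charge the IAO charge.

The place to look near the reactant end is the pair of ring bonds named above: at 24% of the stretch of the path in which the bonds change the electronic energy at B3LYP-D3(BJ)/def2-SVP in the gas phase is 20.2 kcal/mol above the minimum at the reactant end of the path, with C6-C8 at 1.53 Å (bond order 0.91), C3-O7 at 1.93 Å (0.58). Where does the top of the path lie? The calculation locates a 31.5 kcal/mol barrier in electronic energy above the minimum at the reactant end of the path at B3LYP-D3(BJ)/def2-SVP in the gas phase; a single-point energy on the same geometry yields a 38.1 kcal/mol barrier in electronic energy above the minimum at the reactant end of the path at ωB97M-V/def2-TZVP//B3LYP-D3(BJ)/def2-SVP in the gas phase. On the height, the blind forecast of 34.0 kcal/mol for the barrier in electronic energy above the minimum at the reactant end of the path at B3LYP-D3(BJ)/def2-SVP in the gas phase was 2.5 kcal/mol too high. The location of that top within the bond changes is the next question. The blind forecast that the transition state would be central holds: judged by how far the bond changes have come, the transition state is central.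

Beyond the top, attention goes to what still connects the carbon dioxide unit to the alkene carbons, and near the product end at 95% of the stretch of the path in which the bonds change the electronic energy at B3LYP-D3(BJ)/def2-SVP in the gas phase is 7.0 kcal/mol above the minimum at the reactant end of the path, with C6-C8 at 2.21 Å (bond order 0.11), C3-O7 at 2.50 Å (0.01). As to the sequence of the two cleavages, the blind forecast that C3-O7 would change before C6-C8 along the path holds: along the path C6-C8 lags behind C3-O7. Regarding the form of the path as a whole, the forecast that the path would run in one stage holds: along the path the bonds change in one stage.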